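`[CH:4]#[N+:5][CH2-:6].C1COC(C[C:8]#[CH:2])O1>>C1COC(C[C:8]2=[CH:2][CH2:6][N:5]=[CH:4]2)O1`

`[CH:4]#[N+:5][CH2-:6].COC(=O)CC[C:8]#[CH:2]>>COC(=O)CC[C:8]1=[CH:2][CH2:6][N:5]=[CH:4]1`

Read from left to right, both reactions drawn here are of one class: each is a 1,3-dipolar cycloaddition of a nitrile ylide to an alkyne.

What stays the same in both reactions is the nitrile ylide and the pair of atoms it joins on the alkyne. The ylide is a three-atom chain: C4, a carbon bearing one hydrogen, is joined to the positively charged N5, and N5 is joined to C6, a methylene carbon with the formal negative charge. In each alkyne the triple bond runs between C2, the terminal carbon with its hydrogen, and C8, the inner carbon. Two bonds form, C4-C8 and C6-C2, and no bond is drawn as breaking. C8-C2, triple in the alkyne, and C4-N5, triple in the ylide, are drawn double in the product. In both members C8 carries a methylene carbon, and the change lies on that methylene. In the 1,3-dioxolan-2-yl member it bears a 1,3-dioxolan-2-yl group, a saturated ring of three carbons and two oxygens, attached through the carbon between the oxygens. In the (methoxycarbonyl)methyl member it bears a (methoxycarbonyl)methyl group, a second methylene ending in a methyl ester. The changed group stands further off, one methylene away from C8. Each product is a neutral five-membered ring of four carbons and one nitrogen, with one carbon-nitrogen double bond and one carbon-carbon double bond.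

Each structure is optimised at B3LYP-D3(BJ)/def2-SVP, and the harmonic frequencies are computed on it at the same level; for either member a barrier is the height above the separated molecules; the level B3LYP-D3(BJ)/def2-SVP and the gas phase apply to every barrier here; two barriers that lie 1.0 kcal/mol or less apart count as too close to call; for the free energies every molecule counts as an ideal gas at 1 atm and 298.15 K; the free energy, unlike the electronic energy, counts that two separate molecules give up free motion to reach one saddle point.

In electronic energy the calculation gives 7.8 kcal/mol for the 1,3-dioxolan-2-yl member and 6.3 kcal/mol for the (methoxycarbonyl)methyl member, a gap of 1.5 kcal/mol with the (methoxycarbonyl)methyl member as the lower.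

The 1,3-dioxolan-2-yl member's barrier stands at 18.2 kcal/mol and the (methoxycarbonyl)methyl member's at 19.9 kcal/mol in free energy: the 1,3-dioxolan-2-yl member has the lower barrier, by 1.7 kcal/mol.

The 1,3-dioxolan-2-yl member's barrier moves by +10.4 kcal/mol from electronic energy to free energy, the (methoxycarbonyl)methyl member's by +13.6 kcal/mol; the gap, the (methoxycarbonyl)methyl member's barrier less the 1,3-dioxolan-2-yl member's, goes from -1.5 kcal/mol to +1.7 kcal/mol: a move of 3.2 kcal/mol.

With 164 pairs of 191 reactions of this class counted, the same change of the kind of energy moves a barrier by 12.4 kcal/mol in the median and a pair's gap by 0.5 kcal/mol, sizes without sign; eight of ten gaps move by 1.1 kcal/mol or less; the order that is called in electronic energy, in 113 pairs, stands in free energy in 100, is turned round in 1 and is too close to call in 12; this pair is one of those counted.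

Should a further pair of this class come up, the gap in electronic energy carries over to free energy as it is, within 1.1 kcal/mol in eight cases of ten; a barrier by itself moves by 12.4 kcal/mol in the median, at least twice as far as a gap (0.5 kcal/mol); these numbers are on the change of the kind of energy alone, not on how true the harmonic treatment is.

This pair's gap moves by 3.2 kcal/mol, beyond the allowance of 1.1 kcal/mol; the pair's order turns: the (methoxycarbonyl)methyl member has the lower barrier in electronic energy, the 1,3-dioxolan-2-yl member in free energy.

How often such an estimate holds was counted on some computed cases of the class; for further cases it may hold less often.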